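`COC(C)(C)C[CH2:2][CH2:1][NH2:4]`

The bonds to make and break lie among the named atoms C1, C2 and H1 of this reaction: `COC(C)(C)C[CH2:2][CH2:1][NH2:4]>>[NH2+:4]=[CH-:1].COC(C)(C)C[CH3:2]`. In this step, as in every member of its class, a carbon-hydrogen bond forms, a carbon-carbon bond breaks, a carbon-hydrogen bond breaks and a carbon-nitrogen single bond becomes a double bond; the members are steps that start from one molecule, all from two public data sets and recomputed here. The sorting looks at the changing bonds and at which of them share an atom, at nothing beyond in the molecule; the members hold up to 10 non-hydrogen atoms. The starting material `COC(C)(C)C[CH2:2][CH2:1][NH2:4]` is an open-chain primary amine with a methoxy group at the other end of the chain. N4 carries two hydrogens and is bonded to C1, a methylene carbon that holds H1 and one further hydrogen. C1 is bonded to C2, a second methylene carbon with two hydrogens of its own. Beyond C2 the chain runs through a third methylene carbon to a quaternary carbon that bears two methyl groups and the methoxy oxygen. C1-C2 breaks, and the chain comes apart into two molecules. C1-H1 breaks, and H1 ends up on C2, where C2-H1 forms as a new bond. C1-N4 rises to a double bond. In the nitrogen product `[CH-:1]=[NH2+:4]`, C1 now bears one hydrogen and a formal negative charge, and N4 bears two hydrogens and a formal positive charge. The other product `[CH3:2]CC(C)(C)OC` is a methyl ether of a tertiary carbon, and C2 is now the methyl end of its ethyl group, with three hydrogens. At the saddle point three of the four named atoms form a ring, and the fourth lies outside it. Barriers from the minimum at the reactant end of the path, in electronic energy, in the gas phase, on geometries optimised at B3LYP-D3(BJ)/def2-SVP. From B3LYP-D3(BJ)/def2-SVP to ωB97M-V/def2-TZVP this step's barrier goes from 73.6 kcal/mol to 79.7 kcal/mol: by +6.1 kcal/mol. Over 94 steps of the class, computed alike, that change has a median of +5.3 kcal/mol; its middle eight tenths run from +0.8 kcal/mol to +9.3 kcal/mol: this step lies inside that span. For a next step computed alike expect the barrier at ωB97M-V/def2-TZVP within 4.5 kcal/mol of its barrier at B3LYP-D3(BJ)/def2-SVP plus the class's median: eight of ten or more of the counted steps lay inside. Taken as it is, this step's barrier at B3LYP-D3(BJ)/def2-SVP misses the one at ωB97M-V/def2-TZVP by 6.1 kcal/mol; with the median added the sum reads 78.9 kcal/mol and misses by 0.8 kcal/mol: within the allowance. The 94 steps counted include this step.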